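In `[CH2:4]=[CH2:6].C[CH:3](O)[CH:1](N)O>>[CH3:4][CH3:6].C/[C:3](O)=[C:1](\N)O`, the bonds to be made are C6-H3 and C4-H1, and the bonds to be broken are C3-H3 and C1-H1. What is called its class here: steps of two public data sets, computed anew, whose bonds form, break and change in order between the same elements and in the same pattern as this one's. One reactant is ethene, whose two methylene carbons, C4 and C6, are joined by a double bond and carry only hydrogen. The other is an open, saturated chain of three carbons, with no double bond and no ring. Its central carbon, C3, carries a methyl group, a hydroxyl group and H3, and is bonded to C1. The end carbon C1 carries a hydroxyl group, an amino group and H1. H3 and H1 are the one hydrogen on each of these two carbons. No formal charge is drawn anywhere in the reaction. The methyl carbon, the two oxygens and the nitrogen change none of their bonds. Both hydrogens pass to ethene in the same step: H3 is taken up by C6, and H1 by C4. The two hydrogens stand on adjacent carbons of the chain, and the two carbons that take them up are adjacent as well. At the saddle point the reacting atoms form a ring of six atoms, running C1, C3, H3, C6, C4, H1. C6-C4 drops to a single bond, and the ethene unit becomes ethane. C1-C3 rises to a double bond, and the chain becomes an alkene: C3 now bears the methyl and hydroxyl groups on a double-bonded carbon, and C1 the amino and hydroxyl groups. Counted from the separated molecules: electronic energies, gas phase, geometries from B3LYP-D3(BJ)/def2-SVP throughout. The barrier of this step: 45.5 kcal/mol at B3LYP/def2-SVP; 40.6 kcal/mol at B3LYP-D3(BJ)/def2-SVP; the move, -4.9 kcal/mol. Its class, 71 steps computed alike, has a median of -5.7 kcal/mol for that change, with eight of ten from -6.9 kcal/mol to -4.7 kcal/mol: this step lies inside that span. For a next step of this class computed alike: add the class's median to the barrier at B3LYP/def2-SVP and allow for 1.2 kcal/mol: in eight of ten or more of these steps the sum lay that near the barrier at B3LYP-D3(BJ)/def2-SVP. For this step the sum is 39.8 kcal/mol and the barrier at B3LYP-D3(BJ)/def2-SVP 40.6 kcal/mol: 0.8 kcal/mol apart, within the allowance; without the median added the miss is 4.9 kcal/mol; this step is one of the 71 steps counted. On the same geometries the more reliable ωB97M-V/def2-TZVP gives this step a barrier of 52.9 kcal/mol.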